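In the step `Fc1cc(F)cc([C:1](=[CH2:4])[N-:5][N+:7]#[C:9]c2ccccc2)c1>>Fc1cc(F)cc([C:1]2=[N:5][N:7]=[C:9](c3ccccc3)[CH2:4]2)c1`, which bonds change, what barrier do two calculations on one set of geometries give, and what is there to allow for on a next step of its class?

One bond has to be made, C9-C4, and none has to be broken outright, while N5-C1, C9-N7 and C1-C4 change their order. The step drawn here, read from left to right, is a 1,5-electrocyclisation of an N-vinyl nitrile imine.

The reactant is an open chain of five heavy atoms, C4, C1, N5, N7 and C9, neutral overall, with a negative formal charge on N5 and a positive one on N7. At one end stands C4, a methylene carbon double-bonded to C1. Besides C4 and N5, C1 carries a phenyl ring with two fluorine atoms, each meta to C1. N5 is singly bonded to C1 and to N7, N7 is triply bonded to C9, and C9, at the other end of the chain, carries an unsubstituted phenyl ring. The two chain ends, C4 and C9, are the atoms that join. C9-C4 forms. N5-C1 rises to a double bond, C1-C4 drops to a single bond, and C9-N7, triple as drawn in the reactant, is a double bond in the product. The product is a five-membered ring with no formal charges and its two nitrogens adjacent; C4 is now a ring methylene between C1 and C9, C1 keeps the fluorinated aryl group and C9 its phenyl ring.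

The geometries come from B3LYP-D3(BJ)/def2-SVP; the barriers, electronic energies in the gas phase, count from the reactant at its lowest located minimum. -4.9 kcal/mol: by so much this step's barrier moves from M06-2X/def2-TZVP, 18.2 kcal/mol, to ωB97M-V/def2-TZVP, 13.3 kcal/mol. In its class, 52 steps computed alike, the same change comes to -4.8 kcal/mol in the median and to between -5.1 kcal/mol and -3.7 kcal/mol in eight of ten: this step lies inside that span. For a next step of this class computed alike: add the class's median to the barrier at M06-2X/def2-TZVP and allow for 1.1 kcal/mol: in eight of ten or more of these steps the sum lay that near the barrier at ωB97M-V/def2-TZVP. For this step the sum is 13.4 kcal/mol and the barrier at ωB97M-V/def2-TZVP 13.3 kcal/mol: 0.1 kcal/mol apart, within the allowance; with nothing added the two barriers lie 4.9 kcal/mol apart; this step is itself among the 52 steps counted.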